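What sits on and next to the reacting atoms can be read off the reaction as drawn: `C[C:1](/[CH:7]=[C:3](/c1cccc(C#N)c1)[CH:9]=[CH2:5])=[C:6]=O>>C[C:1]1=[CH:7][C:3](c2cccc(C#N)c2)=[CH:9][CH2:5][C:6]1=O`. As drawn, from left to right, this step is a six-electron ring closure of a dienylketene to a cyclohexa-2,4-dienone.

What does the reactant carry at its ketene end? C6 is the ketene carbon. It holds the oxygen by a double bond and is doubly bonded to C1 as well. C1 bears a methyl group and is joined by a single bond to C7, which links the ketene unit to the rest of the chain. C7 bears one hydrogen and is doubly bonded to C3.

What stands on the middle of the chain? C3 carries a phenyl ring with a cyano group in the meta position. Apart from the methyl group on C1, this aryl group is the one substituent on the chain. C3 is joined by a single bond to C9, which bears one hydrogen.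

What stands at the other end? C9 is doubly bonded to C5, and C5 is a methylene end with two hydrogens and no substituent.

Which bonds change? C6-C5 forms, joining the ketene carbon to the methylene end. It is the one new bond, and no bond breaks. C6-C1 drops to a single bond, C7-C3 drops to a single bond, and C9-C5 drops to a single bond. C1-C7 rises to a double bond, and C3-C9 rises to a double bond.

What is new in the product? A ring of six carbons now stands, closed by C6-C5. C6 is a ring ketone carbon, and C5 is a ring methylene between C6 and C9.

Both barriers are electronic energies in the gas phase, counted from the minimum at the reactant end of the path, on geometries from B3LYP-D3(BJ)/def2-SVP. Between B3LYP-D3(BJ)/def2-SVP and B3LYP-D3(BJ)/def2-TZVP this step's barrier moves by +0.9 kcal/mol: from 6.5 kcal/mol to 7.4 kcal/mol. Eight of ten of the 44 steps of its class computed alike show a move between +0.9 kcal/mol and +1.2 kcal/mol, with a median of +1.0 kcal/mol: this step lies at the lower edge of that span. What to allow for on a next step of this class computed alike: 0.2 kcal/mol around the barrier at B3LYP-D3(BJ)/def2-SVP with the class's median added, as in eight of ten or more of these steps. On this step itself 6.5 kcal/mol with the median added gives 7.5 kcal/mol, 0.1 kcal/mol from the 7.4 kcal/mol at B3LYP-D3(BJ)/def2-TZVP: within that allowance.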